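What barrier does this step have in two kinds of calculation, and what do I allow for on a next step of its class?

Start with the groups at the reacting atoms, as drawn: `CC(=O)N(C)c1cc[c:1](-[c:7]2[n:4][o:5][c:2](=O)[o:9]2)cc1>>CC(=O)N(C)c1cc[c:1]([N:4]=[C:7]=[O:9])cc1.O=[C:2]=[O:5]`. As drawn, from left to right, this step is a loss of carbon dioxide from a dioxazolone to an isocyanate (the Lossen type).

Take the reactant, `CC(=O)N(C)c1cc[c:1](-[c:7]2[n:4][o:5][c:2](=O)[o:9]2)cc1`, one atom at a time. A benzene ring carries two groups para to each other. One is an amide nitrogen bearing a methyl group and an acetyl group, bonded to the ring carbon para to C1; none of its bonds stands among those that change. The other group, on ring carbon C1, is the dioxazolone ring, attached through C7. That ring is five-membered: C7, N4, O5, C2 and O9 in turn, closing back onto C7. C7 has three neighbours: C1, N4 and O9. N4 has two, C7 and O5, and carries no substituent. O5 links N4 to C2. C2 bears a carbonyl oxygen outside the ring, besides O5 and O9. C1 has its two neighbours in the benzene ring and C7.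

Now the changes, all in this one step. Three bonds break: C1-C7, N4-O5 and C2-O9. One bond forms: C1-N4. C7-O9 rises to a double bond, and O5-C2 rises to a double bond. The five-membered ring is gone. In `CC(=O)N(C)c1cc[c:1]([N:4]=[C:7]=[O:9])cc1`, N4 now bears C1 and C7, and C7 bears a double-bonded O9. C2, with O5 and its carbonyl oxygen, is `O=C=O`.

Both barriers are electronic energies in the gas phase, counted from the reactant at its lowest located minimum, on geometries from B3LYP-D3(BJ)/def2-SVP. 42.6 kcal/mol at B3LYP-D3(BJ)/def2-SVP, 45.9 kcal/mol at ωB97M-V/def2-TZVP: this step's barrier moves by +3.3 kcal/mol between the two. That move has a median of +3.4 kcal/mol in its class (132 steps computed alike) and runs from +2.7 kcal/mol to +4.7 kcal/mol in eight of ten: this step lies inside that span. In eight of ten or more of these steps the class's median, added to the barrier at B3LYP-D3(BJ)/def2-SVP, gave the barrier at ωB97M-V/def2-TZVP to within 1.3 kcal/mol: on a next step of the class computed alike allow for that much. Tried on this step: 46.0 kcal/mol expected, 45.9 kcal/mol found at ωB97M-V/def2-TZVP: off by 0.1 kcal/mol, inside the allowance.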